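Start with what you can read off the drawing, the groups on and next to the reacting atoms: `FC(F)S[C:5]([O:3][CH2:1][CH:6]=[CH2:2])=[S:4]>>FC(F)S[C:5](=[O:3])[S:4][CH2:2][CH:6]=[CH2:1]`. As drawn, from left to right, this step is a [3,3] rearrangement of an O-allylic thiono compound to the S-allylic thiolo compound, drawn as one step.

What is the molecule on the left? It is a dithiocarbonate. C5 is a thiocarbonyl carbon with three partners: S4 through a double bond, O3 through a single bond, and a second sulfur, also through a single bond. That second sulfur carries the difluoromethyl group. What hangs on O3? An allyl chain with no substituent on it. C1 is the methylene carbon bound to O3, C6 carries one hydrogen, and C2 is the methylene end of the C6-C2 double bond.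

And the molecule on the right? It is also a dithiocarbonate, with C5 as a carbonyl carbon and O3 as the carbonyl oxygen. Two sulfurs sit on C5: S4, which carries the allyl chain, and the sulfur with the difluoromethyl group.

Which bonds are new, and which are gone? S4-C2 forms, joining the thiocarbonyl sulfur to the alkene end of the chain. O3-C1 breaks. C5-O3 rises to a double bond. S4-C5 drops to a single bond. In the chain, C1-C6 rises to a double bond and C6-C2 drops to a single bond.

By reaction energy is meant the difference between the reactant and the product, each at its lowest located minimum; the energies are electronic, in the gas phase; both levels are run on one set of geometries, from B3LYP-D3(BJ)/def2-SVP. This step's reaction energy is -13.7 kcal/mol at B3LYP-D3(BJ)/def2-SVP and -14.8 kcal/mol at ωB97M-V/def2-TZVP, a shift of -1.1 kcal/mol. In this class, with 344 steps counted, shifts run from -1.9 kcal/mol to -0.8 kcal/mol in eight cases of ten, with a median of -1.3 kcal/mol; this step is among those counted and lies inside that span. With a further step of this class in hand, the reaction energy at ωB97M-V/def2-TZVP is estimated as the one at B3LYP-D3(BJ)/def2-SVP less 1.3 kcal/mol, give or take 0.6 kcal/mol, that span's farthest reach from its median; such a margin covers the move from one level to the other and says nothing of the error left at the second. Worked on this step, -13.7 kcal/mol less 1.3 kcal/mol makes -15.0 kcal/mol, where ωB97M-V/def2-TZVP gives -14.8 kcal/mol, a gap of 0.2 kcal/mol, inside the margin.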